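Look first at what the forecaster could see, and at what it could not. You are in its seat now: you have the two structures, the bonds that change, the level, the medium and the question, and no number from the calculation at all. Here is the step it saw: `C[C:3](=O)[N:2](C)/[CH:8]=[N:5]/c1cccc([N+](=O)[O-])c1>>C[C:3](=O)[N:5](c1cccc([N+](=O)[O-])c1)/[CH:8]=[N:2]/C`. As drawn, from left to right, this step is a 1,3-shift of an acyl group between the two nitrogens of an amidine.

Read the left side with me. C3 is the carbonyl carbon of the acetyl group, and it sits on N2, which also carries a methyl group. N2 is joined by a single bond to C8, the carbon with one hydrogen, and C8 is joined by a double bond to N5, which carries the ring with the nitro group. Now read the right side. The acetyl group sits on N5, so C3-N5 forms and C3-N2 breaks. N2-C8 rises to a double bond and C8-N5 drops to a single bond. Take a pencil and trace the loop yourself: from C3 to N2, from N2 to C8, from C8 to N5, and back to C3 along the new bond.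

What would you picture with only that in view? The forecaster pictured C3 partly bonded to both nitrogens at once in a small cyclic arrangement. It expected a tetrahedral-like geometry at C3. The forecaster argued that the conjugation of the amide would be largely lost there and not yet regained. It reasoned that no relay atom or proton would be at hand to ease the passage. It concluded that the shift would be intrinsically costly. And what should the bonds look like at the top of the climb? The forecaster pictured roughly symmetric bonding to the two nitrogens. It expected both partial bonds to be stretched. It expected C3-N2 to be slightly shorter than C3-N5. The forecaster concluded that the transition state would be central between reactant and product.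

Now we come to the calculation, and what follows is electronic energy at ωB97M-V/def2-TZVP on geometries from B3LYP-D3(BJ)/def2-SVP in the gas phase wherever nothing else is named, with each barrier counted from the minimum at the reactant end of the path. How high is the climb? The barrier in electronic energy above the minimum at the reactant end of the path in the gas phase, always with the saddle point and the minima on both sides as optimised at B3LYP-D3(BJ)/def2-SVP, comes to 36.2 kcal/mol at B3LYP-D3(BJ)/def2-SVP, 37.0 kcal/mol at B3LYP/6-31G(d), 40.1 kcal/mol at M06-2X/6-31G(d), 37.1 kcal/mol at ωB97X-D/6-311+G(d,p) and 37.7 kcal/mol at ωB97M-V/def2-TZVP. The blind forecast of 31.0 kcal/mol for the barrier in electronic energy above the minimum at the reactant end of the path at ωB97M-V/def2-TZVP//B3LYP-D3(BJ)/def2-SVP in the gas phase came out 6.7 kcal/mol too low.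

What about the two ends of the path? The calculation has a 5.7 kcal/mol reaction energy in electronic energy between the minima at the two ends of the path at ωB97M-V/def2-TZVP//B3LYP-D3(BJ)/def2-SVP in the gas phase.

Next, how far does the barrier move? Two cases will do for you here. Going from the gas phase to the SMD (solvation model based on density) continuum model of acetonitrile at B3LYP-D3(BJ)/def2-SVP, in electronic energy, moves the barrier, counted from the reactant at its lowest located minimum, by 1.0 kcal/mol, which counts as about the same. Going from the gas phase to the SMD (solvation model based on density) continuum model of toluene at B3LYP-D3(BJ)/def2-SVP, in electronic energy, lowers the barrier, counted from the reactant at its lowest located minimum, by 1.1 kcal/mol.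

Now for the geometry, starting at the two ends of the path. The structure on the left has a C3-N2 distance of 1.42 Å at the reactant end of the path. The structure on the right has a C3-N5 distance of 1.42 Å at the product end of the path.

Now the transition state. The optimised structure has a C3-N5 distance of 1.78 Å at the transition state. The forecast of 1.88 Å for C3-N5 came out 0.10 Å too long, which counts as a hit. At N2 you find a C3-N2 distance of 1.81 Å. The forecast of 1.82 Å for C3-N2 came out 0.01 Å too long, which counts as a hit.

You need one definition for the remaining questions: by bond order is meant the Wiberg bond order in the IAO basis, by charge the IAO charge, at B3LYP-D3(BJ)/def2-SVP. Compare each reacting atom with itself. For C3 you read a charge of 0.43 e on C3 at the reactant end of the path and a charge of 0.46 e on C3 at the transition state. For N2 you read a charge of -0.15 e on N2 at the reactant end of the path and a charge of -0.22 e on N2 at the transition state. For N5 you read a charge of -0.32 e on N5 at the reactant end of the path and a charge of -0.24 e on N5 at the transition state.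

How far have the bonds come? The calculation has a C3-N5 bond order of 0.53 and a C3-N2 bond order of 0.50. Around C8 it has an N2-C8 bond order of 1.54 and a C8-N5 bond order of 1.35. C3-N5 has made 49% of its change in bond order, and C3-N2 has made 54% of its change in bond order. C3-N2 and C3-N5 are about equally far along at the transition state, with a synchronicity of 0.96 at the transition state. The two forming and breaking bonds have made 51% of their change in bond order on average at the transition state. As for where the transition state stands on the path, the blind forecast that the transition state would be central holds: the transition state is central.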